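What does this step's barrier come to in two kinds of calculation on one set of geometries, where does the step stand in its class, and what allowance belongs to a next step of that class?

The groups at the reacting atoms can be read off the reaction as drawn, `FC(F)c1cc[c:2]([O:6]/[CH:7]=[N:3]/c2ccccc2)cc1>>FC(F)c1cc[c:2]([N:3](c2ccccc2)[CH:7]=[O:6])cc1`: C2 is a carbon of a benzene ring with a difluoromethyl group in the para position, O6 links that ring to C7, C7 carries one hydrogen, and N3 carries an unsubstituted phenyl ring. The step drawn here, read from left to right, is a Chapman rearrangement.

The reactant `FC(F)c1cc[c:2]([O:6]/[CH:7]=[N:3]/c2ccccc2)cc1` is one neutral molecule in which two six-membered rings are joined through a chain of three atoms, O6, C7 and N3. O6 has single bonds to C2 and to C7, and C7 has a double bond to N3. N3 therefore has two neighbours, C7 and the phenyl ring, and C7 has three, O6, N3 and its hydrogen.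

Four bonds change among these four atoms. The new bond C2-N3 forms. C2-O6 breaks. O6-C7 rises to a double bond. C7-N3 drops to a single bond. The difluoromethyl group, the phenyl ring and the hydrogen on C7 stay on the atoms that carry them, and neither side of the drawn reaction has a formal charge.

The product `[O:6]=[CH:7][N:3](c1ccccc1)[c:2]1ccc(C(F)F)cc1` is an isomer of the reactant and a formamide: N3 now bears three carbons, C2, C7 and the phenyl ring, and C7 bears O6 as a carbonyl oxygen.

The geometries come from B3LYP-D3(BJ)/def2-SVP; the barriers, electronic energies in the gas phase, count from the reactant at its lowest located minimum. Between B3LYP-D3(BJ)/def2-SVP and ωB97M-V/def2-TZVP this step's barrier moves by -0.9 kcal/mol: from 43.7 kcal/mol to 42.8 kcal/mol. The class's own record, 102 steps computed alike: a median move of +0.3 kcal/mol, eight of ten from -0.8 kcal/mol to +1.2 kcal/mol: this step lies under the lower end of that span. The class's median move, +0.3 kcal/mol, is small: what counts on a next step of this class computed alike is the allowance: the barrier at B3LYP-D3(BJ)/def2-SVP with the median added came within 1.1 kcal/mol of the barrier at ωB97M-V/def2-TZVP in eight of ten or more of these steps. This step's own sum, 44.0 kcal/mol, misses its barrier at ωB97M-V/def2-TZVP by 1.2 kcal/mol: more than the allowance.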